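`OC[C:5](/[CH:8]=[CH:9]\[CH:4]=[CH2:1])=[CH2:6]>>OC[C:5]1=[CH:8][CH:9]=[CH:4][CH2:1][CH2:6]1`

`c1ccc([C:5](/[CH:8]=[CH:9]\[CH:4]=[CH2:1])=[CH2:6])nc1>>c1ccc([C:5]2=[CH:8][CH:9]=[CH:4][CH2:1][CH2:6]2)nc1`

As drawn, from left to right, either reaction is a 6 pi electrocyclic ring closure.

Both reactions start from the same open chain of six carbon atoms, C1, C4, C9, C8, C5 and C6, which carries three double bonds: C1-C4, C9-C8 and C5-C6. C1 and C6 are the methylene ends of the chain, and C5 and C4 stand cis across the C9-C8 double bond. In each reaction one bond forms, C1-C6, between the two chain ends, and no bond breaks. C1-C4, C9-C8 and C5-C6 each drops to a single bond, while C4-C9 and C8-C5 each rises to a double bond. The one group that changes stands on C5: a hydroxymethyl group, joined through its methylene carbon, in the hydroxymethyl member, and a pyridine ring, joined through the ring carbon next to the ring nitrogen, in the 2-pyridyl member. C5 is itself no partner in the new bond; it is directly bonded to C6, one of the two atoms of that bond. Each product is a six-membered carbon ring with two double bonds. In it the group remains on C5, one end of the C8-C5 double bond.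

Every barrier below is an electronic energy in the gas phase; the geometries come from B3LYP-D3(BJ)/def2-SVP for both levels; the zero of both barriers is the reactant at its lowest located minimum; no lower barrier is named where the two lie within 1.0 kcal/mol. For the hydroxymethyl member the barrier at M06-2X/def2-TZVP is 28.0 kcal/mol, for the 2-pyridyl member it is 26.8 kcal/mol; the 2-pyridyl member's is the lower by 1.2 kcal/mol. The hydroxymethyl member comes to a barrier of 27.8 kcal/mol at ωB97M-V/def2-TZVP, the 2-pyridyl member to one of 27.0 kcal/mol: the two lie 0.8 kcal/mol apart, too close to call. Set against M06-2X/def2-TZVP, ωB97M-V/def2-TZVP moves the hydroxymethyl member's barrier by -0.2 kcal/mol and the 2-pyridyl member's by +0.2 kcal/mol; the 2-pyridyl member's barrier less the hydroxymethyl member's makes a gap of -1.2 kcal/mol before the change and of -0.8 kcal/mol after, a move of 0.4 kcal/mol. Among 108 counted pairs that 88 reactions of the class form, the sizes of the moves have these medians: 0.2 kcal/mol for a barrier, 0.3 kcal/mol for a gap; for eight of ten gaps the move is 0.4 kcal/mol or less; counted over the 64 pairs whose gap is called at M06-2X/def2-TZVP: the same order at ωB97M-V/def2-TZVP in 50, the other order in none, too close to call in 14; this pair is among those counted. As for a further pair of this class, carry the gap over from M06-2X/def2-TZVP to ωB97M-V/def2-TZVP unchanged and allow 0.4 kcal/mol, which covers eight cases of ten; a barrier by itself moves by 0.2 kcal/mol in the median, no further than a gap (0.3 kcal/mol); how true either level is lies outside these numbers. The gap of this pair moves by 0.4 kcal/mol, which lies within the 0.4 kcal/mol that covers eight cases of ten; the 2-pyridyl member has the lower barrier at M06-2X/def2-TZVP; at ωB97M-V/def2-TZVP the two are too close to call.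

How often such an estimate holds was counted on some computed cases of the class; for further cases it may hold less often.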